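Student: When somebody quotes "the barrier" of this cycloaddition, which number do they mean?

Tutor: Begin with the structures. The diene `[CH2:9]=[CH:8]/[CH:6]=[CH:1]/C(F)(F)F` runs from C1 through C6 and C8 to C9. C1 bears the trifluoromethyl group, and C9 is a plain methylene end. The other molecule, `N#C/[CH:3]=[CH:5]/Cl`, has one double bond, C3-C5, with the cyano group on C3 and the chlorine on C5. Two bonds form: C9-C3 closes, and C1-C5 closes. C8-C6 rises to a double bond, while C9-C8, C6-C1 and C3-C5 each drop to a single bond. The product `N#C[C@H]1CC=C[C@H](C(F)(F)F)[C@@H]1Cl` is a cyclohexene in which the trifluoromethyl group and the chlorine stand on neighbouring carbons. At the transition state the reacting atoms form a ring of six, in the exo shape.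

A forecaster who saw the structures alone reasoned as follows. The forecaster thought that the cyano group and the chlorine should make the alkene a reasonably good partner. It reasoned that the trifluoromethyl group deactivates the diene, so that both partners would be electron-poor and the barrier should lie above that of a simple parent case. For the reaction energy, the forecaster argued that turning two pi bonds into two sigma bonds within a new ring should release much energy. It expected the neighbouring substituents and the lost conjugation of the cyano group to temper that release somewhat.

Now a convention is needed: what follows is electronic energy at ωB97M-V/def2-TZVP on geometries from B3LYP-D3(BJ)/def2-SVP in the gas phase wherever nothing else is named, with each barrier counted from the separated molecules. For the saddle point the calculation finds a barrier in electronic energy above the separated molecules at ωB97M-V/def2-TZVP//B3LYP-D3(BJ)/def2-SVP in the gas phase that comes to 20.7 kcal/mol. On the height of that climb, the blind forecast of 25.0 kcal/mol for the barrier in electronic energy above the separated molecules at ωB97M-V/def2-TZVP//B3LYP-D3(BJ)/def2-SVP in the gas phase lies 4.3 kcal/mol over the calculated value. The blind forecast of -35.0 kcal/mol for the reaction energy in electronic energy between the separate, relaxed molecules of the two sides at ωB97M-V/def2-TZVP//B3LYP-D3(BJ)/def2-SVP in the gas phase lies 11.8 kcal/mol over the calculated value.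

That was the bare electronic number, and the same saddle point carries others. With the vibrations counted in, going from electronic energy to electronic energy with zero-point energy at B3LYP-D3(BJ)/def2-SVP in the gas phase raises the barrier, counted from the separated molecules, by 1.7 kcal/mol. One kind further on, going from electronic energy to enthalpy at B3LYP-D3(BJ)/def2-SVP in the gas phase moves the barrier, counted from the separated molecules, by 0.8 kcal/mol, which counts as about the same. The free energy of activation is the free energy of the transition state minus that of the starting molecules, with thermal and entropic terms included at a chosen temperature and standard state. In the plain harmonic treatment, going from electronic energy to free energy (harmonic, 1 atm) at B3LYP-D3(BJ)/def2-SVP in the gas phase raises the barrier, counted from the separated molecules, by 15.3 kcal/mol. Where the low modes are handled after Grimme, going from electronic energy to free energy (low modes after Grimme, 1 atm) at B3LYP-D3(BJ)/def2-SVP in the gas phase raises the barrier, counted from the separated molecules, by 16.0 kcal/mol. Changing the standard state as well, one arrives at a barrier in free energy (low modes after Grimme, 1 M) above the separated molecules at ωB97M-V/def2-TZVP//B3LYP-D3(BJ)/def2-SVP in the gas phase that comes to 34.8 kcal/mol.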